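Read off the drawing `Clc1ccc(/[CH:9]=[S+:6]/[O-:4])cc1.FC(F)(F)[C:1]#[CH:8]>>FC(F)(F)[C:1]1=[CH:8][O:4][S:6][C@@H:9]1c1ccc(Cl)cc1`, a chlorophenyl ring and a hydrogen sit on C9, and C9 is doubly bonded to S6, which also carries O4. S6 bears a formal positive charge and O4 a formal negative one. In the other molecule, C1 bears the trifluoromethyl group and C8 a hydrogen, and a triple bond joins these two carbons.

The step drawn here, read from left to right, is a 1,3-dipolar cycloaddition of a sulfine (a thiocarbonyl oxide) to an alkyne. Partner A is `[O-:4]/[S+:6]=[CH:9]/c1ccc(Cl)cc1`, which bears O4, S6 and C9, and partner B is `[CH:8]#[C:1]C(F)(F)F`, which bears C1 and C8.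

Two bonds form, C9-C1 and O4-C8. C9-S6 drops to a single bond, and the triple bond C1-C8 becomes a double bond. The product is a five-membered ring in which oxygen and sulfur are neighbours. Several questions stay open at this point. How many stages does the path have? What does the saddle point look like? Which partner gives electrons? How high is the barrier, and where does the step end?

The path has a single stage, and its saddle point has a single imaginary frequency of 410i cm-1. The optimised structure has C9-C1 at 2.35 Å and O4-C8 at 2.02 Å at the transition state. Bond orders are Wiberg bond orders in the IAO basis and charges are IAO charges, at B3LYP-D3(BJ)/def2-SVP. Which of the two new bonds has come further? The bond order of C9-C1 at the transition state, 0.26, is smaller than that of O4-C8, 0.35. On the scale of each bond's own change, C9-C1 stands at 26% of its change in bond order at the transition state, and O4-C8 stands at 30% of its change in bond order. O4-C8 and C9-C1 are about equally far along at the transition state, with a synchronicity of 0.93 at the transition state. The two forming bonds have made 28% of their change in bond order on average at the transition state, and the saddle point is early. And the bonds already present in the reactants? The saddle point has C9-S6 with a bond order of 1.33 at the transition state, C1-C8 with a bond order of 2.47 and O4-S6 with a bond order of 1.14.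

Now the flow of electrons. Partner A has given up 0.06 e of charge at the transition state, and partner B has taken up 0.06 e of charge at the transition state. At the atom that carries the formal negative charge, the calculation finds -0.78 e on O4 at the reactant end of the path and then -0.67 e on O4 at the transition state.

Energies come in next, and unless something else is named, an energy here is a free energy (low modes after Grimme, 1 M) at ωB97M-V/def2-TZVP on geometries from B3LYP-D3(BJ)/def2-SVP in the gas phase, and a barrier is counted from the separated molecules. Do the frontier orbitals single out one direction of flow? Partner A has the HOMO of partner A at -6.3 eV at B3LYP-D3(BJ)/def2-SVP and the LUMO of partner A at -2.8 eV at B3LYP-D3(BJ)/def2-SVP. Partner B has the HOMO of partner B at -8.9 eV at B3LYP-D3(BJ)/def2-SVP and the LUMO of partner B at -0.3 eV at B3LYP-D3(BJ)/def2-SVP. The gap from the HOMO of partner A to the LUMO of partner B at B3LYP-D3(BJ)/def2-SVP, 6.0 eV, and the gap from the HOMO of partner B to the LUMO of partner A at B3LYP-D3(BJ)/def2-SVP, 6.1 eV, are about the same.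

How high is the barrier? In the calculation, keeping the structures of the saddle point and of the minima on both sides as B3LYP-D3(BJ)/def2-SVP gave them, the barrier in free energy (low modes after Grimme, 1 M) above the separated molecules in the gas phase is 17.2 kcal/mol at B3LYP-D3(BJ)/def2-SVP, 17.7 kcal/mol at B3LYP-D3(BJ)/6-31G(d), 21.8 kcal/mol at M06-2X/6-311+G(d,p), 16.8 kcal/mol at PBE0-D3(BJ)/def2-SVP and 27.2 kcal/mol at ωB97M-V/def2-TZVP. What does a surrounding medium do to this climb? Going from the gas phase to the SMD (solvation model based on density) continuum model of toluene at B3LYP-D3(BJ)/def2-SVP, in electronic energy, raises the barrier, counted from the separated molecules, by 1.4 kcal/mol. For the second solvent, going from the gas phase to the SMD (solvation model based on density) continuum model of acetonitrile at B3LYP-D3(BJ)/def2-SVP, in electronic energy, raises the barrier, counted from the separated molecules, by 2.3 kcal/mol.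

Where does the step end? The path closes with a reaction energy in free energy (low modes after Grimme, 1 M) between the separate, relaxed molecules of the two sides at ωB97M-V/def2-TZVP//B3LYP-D3(BJ)/def2-SVP in the gas phase that comes to -43.3 kcal/mol.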